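`CC(C)C[C:4]1=[C:9](C)[CH2:5][N:1]=[N:7][CH2:2]1>>CC(C)C[C:4]([C:9](C)=[CH2:5])=[CH2:2].[N:7]#[N:1]`

`C[C:9]1=[C:4](F)[CH2:2][N:7]=[N:1][CH2:5]1>>C[C:9]([C:4](F)=[CH2:2])=[CH2:5].[N:7]#[N:1]`

As drawn, from left to right, either reaction is a retro-Diels-Alder loss of dinitrogen from a 3,6-dihydropyridazine to a diene.

Same in the isobutyl member and the fluoro member: the reactant is a six-membered ring of four carbons and two adjacent nitrogens. By the labels, C4-C9 is the carbon-carbon double bond and N1-N7 the nitrogen-nitrogen double bond. C5 and C2 are methylene carbons, with C5 bonded to C9 and N1, and C2 bonded to C4 and N7. C9 carries a methyl group in both members. Two bonds break, C2-N7 and C5-N1, and no new connection between atoms forms. The ring opens at those two carbon-nitrogen bonds, so the two nitrogens come off as one molecule. C2-C4 and C9-C5 each rise to a double bond, C4-C9 drops to a single bond, and N1-N7 is a triple bond in the product. The one group that is changed sits on C4: the isobutyl group in the isobutyl member, the fluoro group in the fluoro member. C4 keeps all its neighbours; it is the ring carbon next to C2, which loses its bond to N7. The products are dinitrogen and an open-chain diene that carries the methyl group on C9 and the varied group on C4.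

No lower barrier is named where the two lie within 1.0 kcal/mol; the kind of energy and the medium stay the same throughout: electronic energy, in the gas phase; one set of geometries, from B3LYP-D3(BJ)/def2-SVP, serves both levels; the two barriers have the same kind of zero: the reactant at its lowest located minimum.

At B3LYP-D3(BJ)/def2-SVP, the isobutyl member has a barrier of 12.8 kcal/mol and the fluoro member one of 10.7 kcal/mol: the fluoro member has the lower barrier, by 2.1 kcal/mol.

At B3LYP-D3(BJ)/def2-TZVP the barrier is 11.0 kcal/mol for the isobutyl member and 9.0 kcal/mol for the fluoro member: the fluoro member has the lower barrier, by 2.0 kcal/mol.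

With the change of level the isobutyl member's barrier moves by -1.8 kcal/mol and the fluoro member's by -1.7 kcal/mol; the gap between the two, counted as the fluoro member's barrier less the isobutyl member's, changes from -2.1 kcal/mol to -2.0 kcal/mol, by 0.1 kcal/mol.

With 315 pairs of 253 reactions of this class counted, the sizes of the moves have these medians: 1.6 kcal/mol for a barrier, 0.3 kcal/mol for a gap; for eight of ten gaps the move is 0.7 kcal/mol or less; counted over the 144 pairs whose gap is called at B3LYP-D3(BJ)/def2-SVP: the same order at B3LYP-D3(BJ)/def2-TZVP in 123, the other order in none, too close to call in 21; the count takes in this pair too.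

With a further pair of the class in view, the estimate of the gap at B3LYP-D3(BJ)/def2-TZVP is the gap at B3LYP-D3(BJ)/def2-SVP, to within 0.7 kcal/mol in eight cases of ten; a barrier by itself moves by 1.6 kcal/mol in the median, at least twice as far as a gap (0.3 kcal/mol); what is counted is what the change of level does to a pair's gap, not the error of either level.

The gap of this pair moves by 0.1 kcal/mol, which lies within the 0.7 kcal/mol that covers eight cases of ten; the fluoro member has the lower barrier at B3LYP-D3(BJ)/def2-SVP and at B3LYP-D3(BJ)/def2-TZVP alike: the order holds.

How often such an estimate holds was counted on some computed cases of the class; for further cases it may hold less often.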